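Five atoms make up the ring in which the bonds change at the saddle point of `N#CC[C:9](CC#N)=[S+:6][O-:5].C[C:4]#[C:3]CC#N>>C[C:4]1=[C:3](CC#N)[O:5][S:6][C:9]1(CC#N)CC#N`: C9, S6, O5, C3 and C4. The step drawn here, read from left to right, is a 1,3-dipolar cycloaddition of a sulfine (a thiocarbonyl oxide) to an alkyne.

On the left, the sulfine has C9 doubly bonded to S6, with a formal plus charge on S6 and a formal minus charge on O5, and two cyanomethyl groups sit on C9. The alkyne has the triple bond C4-C3, with a methyl group on C4 and a cyanomethyl group on C3. Reading across the arrow, two bonds form: C9-C4 joins the carbon end of the sulfine to the alkyne carbon that bears the methyl group, and O5-C3 joins the oxygen of the sulfine to the other alkyne carbon. C9-S6 drops to a single bond. C4-C3 drops to a double bond. In the product the formal charges are gone; C9 keeps both cyanomethyl groups and C4 keeps its methyl group.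

As a synthetic chemist I want three plain things from this pair of molecules. How high is the barrier? How much energy comes out of the step? And how far does each of those numbers differ from level to level on the same structures?

The saddle point and the minima on both sides were optimised at B3LYP-D3(BJ)/def2-SVP. Every other level below is a single point on those structures. Energies are given in electronic energy at B3LYP-D3(BJ)/def2-SVP in the gas phase and a barrier is counted from the separated molecules, unless something else is named. The geometry's own level puts the step at an 11.4 kcal/mol barrier at B3LYP-D3(BJ)/def2-SVP in the gas phase, in electronic energy, above the separated molecules. The whole step comes to a reaction energy of -62.7 kcal/mol at B3LYP-D3(BJ)/def2-SVP in the gas phase, in electronic energy, between the separate, relaxed molecules of the two sides. At B3LYP-D3(BJ)/def2-SVP, in electronic energy, the D3(BJ) dispersion term lowers the barrier, counted from the separated molecules, by 11.2 kcal/mol.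

Take the dispersion term away, on the same basis set, and the calculation has a 22.6 kcal/mol barrier at B3LYP/def2-SVP//B3LYP-D3(BJ)/def2-SVP in the gas phase, in electronic energy, above the separated molecules. The whole step there comes to a reaction energy of -51.7 kcal/mol at B3LYP/def2-SVP//B3LYP-D3(BJ)/def2-SVP in the gas phase, in electronic energy, between the separate, relaxed molecules of the two sides.

A change of basis set comes next, with a 21.8 kcal/mol barrier at B3LYP/6-31G(d)//B3LYP-D3(BJ)/def2-SVP in the gas phase, in electronic energy, above the separated molecules. The step as a whole has a reaction energy of -51.2 kcal/mol at B3LYP/6-31G(d)//B3LYP-D3(BJ)/def2-SVP in the gas phase, in electronic energy, between the separate, relaxed molecules of the two sides. Set against B3LYP-D3(BJ)/def2-SVP, B3LYP/6-31G(d)//B3LYP-D3(BJ)/def2-SVP raises the barrier, counted from the separated molecules, by 10.4 kcal/mol; both barriers are in electronic energy in the gas phase.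

Two levels remain, each under a new name. The first of them has a 16.3 kcal/mol barrier at M06-2X/6-311+G(d,p)//B3LYP-D3(BJ)/def2-SVP in the gas phase, in electronic energy, above the separated molecules. For the whole step it has a reaction energy of -62.1 kcal/mol at M06-2X/6-311+G(d,p)//B3LYP-D3(BJ)/def2-SVP in the gas phase, in electronic energy, between the separate, relaxed molecules of the two sides. Set against B3LYP-D3(BJ)/def2-SVP, M06-2X/6-311+G(d,p)//B3LYP-D3(BJ)/def2-SVP raises the barrier, counted from the separated molecules, by 4.9 kcal/mol; both barriers are in electronic energy in the gas phase.

The remaining level has a 22.0 kcal/mol barrier at ωB97M-V/def2-TZVP//B3LYP-D3(BJ)/def2-SVP in the gas phase, in electronic energy, above the separated molecules. For the whole step it has a reaction energy of -52.2 kcal/mol at ωB97M-V/def2-TZVP//B3LYP-D3(BJ)/def2-SVP in the gas phase, in electronic energy, between the separate, relaxed molecules of the two sides. Set against B3LYP-D3(BJ)/def2-SVP, ωB97M-V/def2-TZVP//B3LYP-D3(BJ)/def2-SVP raises the barrier, counted from the separated molecules, by 10.6 kcal/mol; both barriers are in electronic energy in the gas phase.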